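Start with the groups at the reacting atoms in `C1COC([C:2]#[N+:7][S-:6])O1.C[C:4](CC(F)(F)F)=[O:9]>>C[C@:4]1(CC(F)(F)F)[C:2](C2OCCO2)=[N:7][S:6][O:9]1`: C2 carries a dioxolane ring, joined through the ring carbon between its two oxygens, and C4 carries a methyl group and a trifluoroethyl group, whose methylene end is the atom attached to C4. The step drawn here, read from left to right, is a 1,3-dipolar cycloaddition of a nitrile sulfide to a carbonyl group. This way round is one of two ways in which these two partners could add; calculation alone does not settle which way such partners take in an experiment.

What are the molecules? On the left you have the nitrile sulfide, a chain of three atoms, C2, N7 and S6, with a triple bond drawn from C2 to N7, a positive formal charge on N7 and a negative one on S6. Beside it stands the ketone, whose carbonyl group is made up of C4 and O9. On the right you have one neutral molecule, with no formal charges left. What does it contain? It contains a new five-membered ring of two carbons, one nitrogen, one sulfur and one oxygen. Go round it once: C2, N7, S6, O9, C4, and back to C2. Which bonds are new? C2-C4 forms between the nitrile carbon and the carbonyl carbon, and S6-O9 forms between the sulfur end and the carbonyl oxygen. Which bonds are gone? Between the labelled atoms, none breaks outright: C4-O9 drops to a single bond, and C2-N7, drawn triple on the left, is drawn double on the right. And C4? It has four different neighbours, the methyl group, the methylene end, O9 and C2, and the product is drawn with one defined configuration there.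

The geometries come from B3LYP-D3(BJ)/def2-SVP and stay the same at both levels; the energies are electronic, in the gas phase; a reaction energy is the difference between the separate, relaxed molecules of the two sides. From B3LYP-D3(BJ)/def2-SVP to B3LYP-D3(BJ)/def2-TZVP this step's reaction energy goes from -18.5 kcal/mol to -16.1 kcal/mol, a shift of +2.4 kcal/mol. For this class (67 counted steps), the shift has a median of +3.0 kcal/mol, eight of ten from +2.2 kcal/mol to +3.8 kcal/mol; not among those counted, this step lies inside that span. Given a further step of the class, add 3.0 kcal/mol to its reaction energy at B3LYP-D3(BJ)/def2-SVP to estimate the one at B3LYP-D3(BJ)/def2-TZVP; 0.8 kcal/mol is the margin, that span's farthest reach from its median; such a margin covers the move from one level to the other and says nothing of the error left at the second. Worked on this step, -18.5 kcal/mol plus 3.0 kcal/mol makes -15.5 kcal/mol; at B3LYP-D3(BJ)/def2-TZVP the calculation gives -16.1 kcal/mol; the difference, 0.6 kcal/mol, is inside the margin; taken over unchanged, the value at B3LYP-D3(BJ)/def2-SVP would lie 2.4 kcal/mol from the one at B3LYP-D3(BJ)/def2-TZVP. On the same geometries the more reliable ωB97M-V/def2-TZVP gives this step a reaction energy of -27.4 kcal/mol.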